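`C[C@:7](c1ccco1)([CH2:5][CH:6]=[CH2:3])[CH:1]=[CH2:2]>>C/[C:7](c1ccco1)=[CH:1]/[CH2:2][CH2:3][CH:6]=[CH2:5]`

`CCC(=O)[C@:7](C)([CH2:5][CH:6]=[CH2:3])[CH:1]=[CH2:2]>>CCC(=O)/[C:7](C)=[CH:1]\[CH2:2][CH2:3][CH:6]=[CH2:5]`

Taken from left to right as drawn, the one reaction is a Cope rearrangement and so is the other.

The one change between the two structures is the group on C7: the 2-furyl group in the 2-furyl member, the propanoyl group in the propanoyl member. On the left-hand side of each reaction, C7 carries that group, a methyl group, a vinyl arm made of C1 and C2, and an allyl arm that runs from C5 through C6 to C3. On the right-hand side, the atoms C7, C1, C2, C3, C6 and C5 form one unbroken chain: C7 is double-bonded to C1, C2 and C3 are two linked methylene carbons, and C6 is double-bonded to the end carbon C5.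

The same bonds change in both members. C3-C2 forms and C5-C7 breaks. C7-C1 rises to a double bond, and so does C6-C5. C1-C2 drops to a single bond, and so does C3-C6.

The changed group sits directly on C7 on both sides, on an atom whose bonds change: on the left, C7 is one end of C5-C7; on the right, it is one end of the C7-C1 double bond. A ring carbon of the furan is the atom bonded to C7 in the 2-furyl member, and the carbonyl carbon is in the propanoyl member. The rest of each group stands further off.

The four numbers rest on the structures optimised at B3LYP-D3(BJ)/def2-SVP, on which the harmonic frequencies are computed at the same level; the level B3LYP-D3(BJ)/def2-SVP and the gas phase are common to the four reaction energies; both reaction energies are defined alike: the difference between the reactant and the product, each at its lowest located minimum, with the left-hand side subtracted; two reaction energies within 1.0 kcal/mol of each other are too close to call; otherwise the more negative one is named as the lower; in the zero-point-corrected energy each molecule's electronic energy is raised by the zero-point energy of its harmonic vibrations.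

In electronic energy the reaction energy of the 2-furyl member is -7.6 kcal/mol and that of the propanoyl member -4.6 kcal/mol; the 2-furyl member's reaction energy is the lower of the two, by 3.0 kcal/mol.

In the zero-point-corrected energy the 2-furyl member shows a reaction energy of -7.0 kcal/mol, the propanoyl member one of -4.1 kcal/mol; the 2-furyl member's reaction energy is the lower of the two, by 2.9 kcal/mol.

The difference, the propanoyl member's reaction energy less the 2-furyl member's, is itself a reaction energy: that of a formal exchange, the propanoyl member's reaction run forwards and the 2-furyl member's run backwards.

The 2-furyl member's reaction energy shifts by +0.6 kcal/mol between electronic energy and the zero-point-corrected energy; the propanoyl member's shifts by +0.5 kcal/mol; the difference reads +3.0 kcal/mol in electronic energy and +2.9 kcal/mol in the zero-point-corrected energy and so changes by 0.1 kcal/mol.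

From 172 reactions of this class 218 pairs were formed and counted: one reaction energy shifts by 0.4 kcal/mol and a pair's difference by 0.2 kcal/mol (median sizes); in eight pairs out of ten the difference changes by 0.4 kcal/mol at most; ranking is possible in electronic energy for 157 pairs: in the zero-point-corrected energy the ranking comes out the same in 149, opposite in none, too close to call in 8; that count includes this pair.

Looking ahead to the next pair of this class, carry the difference in electronic energy over unchanged; eight times out of ten the difference in the zero-point-corrected energy lies within 0.4 kcal/mol of that; in 149 of the 157 ranked pairs the lower member stays the same; single reaction energies are shifted at least twice as much, 0.4 kcal/mol against 0.2 kcal/mol in the median; the counts compare one setting with the other and give no verdict on the harmonic treatment.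

In this pair the difference changes by 0.1 kcal/mol, within the rule's 0.4 kcal/mol; the 2-furyl member stays the lower member, in electronic energy and in the zero-point-corrected energy.

How often such an estimate holds was counted on some computed cases of the class; for further cases it may hold less often.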